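`C[N+:6]([C-:2](c1ccccc1)[CH:5]=[CH2:1])=[CH2:8]>>C[N:6]1[C:2](c2ccccc2)=[CH:5][CH2:1][CH2:8]1`

`C[Si](C)(C)[C-:2]([CH:5]=[CH2:1])[N+:6](C)=[CH2:8]>>C[Si](C)(C)[C:2]1=[CH:5][CH2:1][CH2:8][N:6]1C`

The two reactions shown share their class: either one, taken from left to right as drawn, is a 1,5-electrocyclisation of a C-vinyl azomethine ylide.

Note to self, starting from what both members share: the left-hand side is an open chain of five atoms, C1, C5, C2, N6, C8, with a methylene end at C1 and another at C8. A methyl group sits on N6. The chain has two double bonds as drawn, one between C5 and C1 and one between N6 and C8, plus a formal negative charge on C2 and a formal positive charge on N6. The right-hand side of each member is a five-membered ring with no formal charges. C8-C1 is the one new bond, and it closes that ring; no bond is gone outright. N6-C8 drops to a single bond, C5-C1 drops to a single bond, and C2-C5 rises to a double bond. The one group that changes is the group on C2: phenyl in the phenyl member, attached through a ring carbon, and trimethylsilyl in the trimethylsilyl member, attached through silicon. On both sides it sits directly on C2, an atom whose bonds change. On the right-hand side, C2 is the ring atom between N6 and C5.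

One definition serves both members: right-hand side less left-hand side, taken between the reactant and the product, each at its lowest located minimum; gas phase and electronic energy are common to the four reaction energies; the same structures, those optimised at B3LYP-D3(BJ)/def2-SVP, are used at both levels; lower means more negative or less positive, and a lower member is named only where the two differ by more than 1.0 kcal/mol.

At B3LYP/def2-SVP, -39.4 kcal/mol is computed as the reaction energy of the phenyl member, -41.7 kcal/mol as that of the trimethylsilyl member, so that the trimethylsilyl member lies 2.3 kcal/mol lower.

The phenyl member has a reaction energy of -38.7 kcal/mol at B3LYP-D3(BJ)/def2-SVP, the trimethylsilyl member one of -41.0 kcal/mol; the two differ by 2.3 kcal/mol, with the trimethylsilyl member the lower.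

Run the trimethylsilyl member's reaction forwards and the phenyl member's backwards, on paper: the energy of that exchange is the trimethylsilyl member's reaction energy less the phenyl member's.

The phenyl member's reaction energy shifts by +0.7 kcal/mol between B3LYP/def2-SVP and B3LYP-D3(BJ)/def2-SVP; the trimethylsilyl member's shifts by +0.7 kcal/mol: the difference stays at -2.3 kcal/mol, the same to the tenth.

For this class the count runs over 154 pairs, which draw on 112 reactions: a pair's difference changes by a median of 0.2 kcal/mol, against 0.6 kcal/mol for a reaction energy alone, both as sizes; in eight pairs out of ten the change is 0.8 kcal/mol or less; ranking is possible at B3LYP/def2-SVP for 129 pairs: at B3LYP-D3(BJ)/def2-SVP the ranking comes out the same in 126, opposite in none, too close to call in 3; this pair is one of the pairs counted for the class.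

Looking ahead to the next pair of this class, estimate the difference at B3LYP-D3(BJ)/def2-SVP by the one at B3LYP/def2-SVP; eight times out of ten the two lie within 0.8 kcal/mol; of the 129 ranked pairs the ranking survives in 126; a difference changes by 0.2 kcal/mol in the median, a reaction energy on its own shifts by 0.6 kcal/mol: at least twice as much; agreement between the two settings is counted; the accuracy of either level is a separate matter.

The rule holds exactly here: the difference is the same to the tenth at both settings; the trimethylsilyl member stays the lower member, at B3LYP/def2-SVP and at B3LYP-D3(BJ)/def2-SVP.

How often such an estimate holds was counted on some computed cases of the class; for further cases it may hold less often.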